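`CC(C)/[CH:9]=[S+:3]/[O-:2].COC(=O)CC[C:6]#[CH:4]>>COC(=O)CC[C:6]1=[CH:4][O:2][S:3][C@@H:9]1C(C)C`

`CC(C)/[CH:9]=[S+:3]/[O-:2].c1cc(C[C:6]#[CH:4])co1>>CC(C)[C@@H:9]1[S:3][O:2][CH:4]=[C:6]1Cc1ccoc1`

As drawn, from left to right, either reaction is a 1,3-dipolar cycloaddition of a sulfine (a thiocarbonyl oxide) to an alkyne.

One change separates the two structures, and it lies on the alkyne's side chain. A methylene carbon is attached to C6 in both. In the (methoxycarbonyl)methyl member, this methylene carries a second methylene that ends in a methyl ester. In the 3-furyl member, it carries a furan ring, joined through ring position three. So the changed group stands on no reacting atom: C6 takes on a new bond, the methylene is next to C6, and the group is attached to that methylene.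

The rest is shared. The sulfine has C9, bearing an isopropyl group and a hydrogen, double-bonded to S3. S3 has a formal plus charge and is bonded to O2, which has a formal minus charge. The alkyne is terminal, with the hydrogen on C4.

In both members, two bonds form, C9-C6 and O2-C4, and none breaks as drawn. C9-S3 drops to a single bond, and the C6-C4 triple bond becomes a double bond. S3 and O2 stay joined.

Each product is a neutral five-membered ring running O2, S3, C9, C6, C4, with isopropyl on C9 and the side chain on C6.

A gap is called only where it is larger than 1.0 kcal/mol; no structure is optimised anew for either level: the geometries are those of B3LYP-D3(BJ)/def2-SVP; for either member a barrier is the height above the separated molecules; every barrier below is an electronic energy in the gas phase.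

At M06-2X/def2-TZVP one finds a barrier of 23.6 kcal/mol for the (methoxycarbonyl)methyl member and of 22.1 kcal/mol for the 3-furyl member: the two lie 1.5 kcal/mol apart, and the 3-furyl member has the lower barrier.

The (methoxycarbonyl)methyl member's barrier stands at 23.0 kcal/mol and the 3-furyl member's at 21.8 kcal/mol at ωB97M-V/def2-TZVP: the 3-furyl member has the lower one, by 1.2 kcal/mol.

From M06-2X/def2-TZVP to ωB97M-V/def2-TZVP the (methoxycarbonyl)methyl member's barrier moves by -0.6 kcal/mol and the 3-furyl member's by -0.3 kcal/mol: the gap (the 3-furyl member's barrier less the (methoxycarbonyl)methyl member's) goes from -1.5 kcal/mol to -1.2 kcal/mol and so moves by 0.3 kcal/mol.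

With 566 pairs of 461 reactions of this class counted, a gap moves by 0.2 kcal/mol in the median where a barrier moves by 0.6 kcal/mol (sizes alone), and by 0.5 kcal/mol or less in eight pairs of ten; 259 of the pairs have a gap that is called at M06-2X/def2-TZVP: at ωB97M-V/def2-TZVP the order is kept in 251 of these, turned round in none and too close to call in 8; this pair is one of those counted.

Should a further pair of this class come up, what the gap is at M06-2X/def2-TZVP serves as the estimate at ωB97M-V/def2-TZVP, and 0.5 kcal/mol is what eight of ten keep within; a barrier by itself moves by 0.6 kcal/mol in the median, at least twice as far as a gap (0.2 kcal/mol); these numbers leave aside how near either level comes to the truth.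

With 0.3 kcal/mol, the move of this pair's gap lies within the 0.5 kcal/mol that eight of ten keep; the 3-furyl member has the lower barrier at M06-2X/def2-TZVP and at ωB97M-V/def2-TZVP alike: the order holds.

How often such an estimate holds was counted on some computed cases of the class; for further cases it may hold less often.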